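Start with what the drawing holds. In `C=C[N:9]=[N+:4]=[N-:6]` the vinyl group sits on N9, the nitrogen at one end of a chain of three nitrogens. N4 stands in the middle of that chain with a formal positive charge, and N6 at the other end carries a formal negative charge. In `Fc1ccccc1[C:1]#[CH:2]` the triple bond runs between C1 and C2. C1 bears a benzene ring, and the ring carbon next to the one attached to C1 holds a fluorine atom. C2 bears a hydrogen atom.

The whole change as drawn is `C=C[N:9]=[N+:4]=[N-:6].Fc1ccccc1[C:1]#[CH:2]>>C=C[n:9]1[n:4][n:6][cH:2][c:1]1-c1ccccc1F`. The step drawn here, read from left to right, is a 1,3-dipolar cycloaddition of an azide to an alkyne. Reading the right-hand side atom by atom, N9 is bonded to C1 and N6 is bonded to C2. Two bonds form, N9-C1 and N6-C2. The drawn product has a five-membered ring. N9, N4, N6, C2 and C1 are its atoms, in that order around the ring. The vinyl group stays on N9 and the fluorinated ring stays on C1, and these two groups now stand on neighbouring ring atoms. What the drawing leaves open is the path between its two sides.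

Two conventions hold for all the numbers that come next. Here the level is B3LYP-D3(BJ)/def2-SVP in the gas phase, energies are told in electronic energy and a barrier is measured from the complex of the two partners, save where something else is named. By bond order is meant the Wiberg bond order in the IAO basis. Along the path the bonds change in one stage.

Where does the transition state lie? In the calculation, 29% of the stretch of the path in which the bonds change lies before the transition state.

How high does it stand? The calculation gives a 19.6 kcal/mol barrier above the complex of the two partners, in electronic energy at B3LYP-D3(BJ)/def2-SVP in the gas phase. Beside it stands a 24.7 kcal/mol barrier above the complex of the two partners, in electronic energy at ωB97M-V/def2-TZVP//B3LYP-D3(BJ)/def2-SVP in the gas phase.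

Is this transition state early or late? Early or late is judged here by the bond orders: on average the two forming bonds have come 22% of their way at the transition state (early under 40%, late over 60%), which makes it early; the place on the way, in per cent of the stretch, is a second measure.

The atoms to look at on the path are N9 and C1, with N6 and C2: at 25% of the stretch of the path in which the bonds change, the electronic energy at B3LYP-D3(BJ)/def2-SVP in the gas phase is 19.5 kcal/mol above the complex of the two partners, with N9-C1 at 2.30 Å (bond order 0.19), N6-C2 at 2.14 Å (0.29).

Then the same atoms, N9 and C1 with N6 and C2, are the ones to read again: at 97% of that stretch the energy is -47.7 kcal/mol, with N9-C1 at 1.50 Å (bond order 1.10), N6-C2 at 1.38 Å (1.29). The point at 97% of that stretch is not the path's end: its energy stands 16.6 kcal/mol above the minimum at the product end of the path. The step comes out with a -64.3 kcal/mol reaction energy between the minima at the two ends of the path, in electronic energy at B3LYP-D3(BJ)/def2-SVP in the gas phase.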